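`Fc1ccccc1[C:9]#[N+:3][S-:8].CC(C)(C)[C:2]#[CH:1]>>CC(C)(C)[c:2]1[c:9](-c2ccccc2F)[n:3][s:8][cH:1]1`

`C[C:9]#[N+:3][S-:8].CC(C)(C)[C:2]#[CH:1]>>CC(C)(C)[c:2]1[c:9](C)[n:3][s:8][cH:1]1`

Each of the two reactions drawn here, read from left to right, is a 1,3-dipolar cycloaddition of a nitrile sulfide to an alkyne.

The 2-fluorophenyl member and the methyl member share one alkyne partner and one set of reacting atoms. The alkyne is terminal: C1 carries a hydrogen, and C2 carries a tert-butyl group. The other partner is a nitrile sulfide, a three-atom chain running from C9 through N3 to S8, drawn with a triple bond between C9 and N3, a formal positive charge on N3 and a formal negative charge on S8. In each reaction two bonds form, C9-C2 and S8-C1, and no bond breaks as drawn. The nitrogen-sulfur bond stays in place. The two ends of the chain attach to the two alkyne carbons, and a ring of five atoms closes: C1, C2, C9, N3 and S8. The one group that is changed stands on C9, an atom that gains a bond, and is therefore attached directly to a reacting atom. In the 2-fluorophenyl member it is a benzene ring bonded to C9, with fluorine on the ring carbon next to the point of attachment. In the methyl member it is a methyl group. Each product is a neutral isothiazole, with hydrogen on C1, the tert-butyl group on C2 and the changed group on C9.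

The numbers compared are electronic energies in the gas phase; the energies at both levels rest on the geometries optimised at B3LYP-D3(BJ)/def2-SVP; two barriers that lie 1.0 kcal/mol or less apart count as too close to call; the zero of both barriers is the separated molecules.

At B3LYP/def2-SVP the barrier is 21.9 kcal/mol for the 2-fluorophenyl member and 20.1 kcal/mol for the methyl member: the methyl member has the lower barrier, by 1.8 kcal/mol.

At B3LYP-D3(BJ)/def2-SVP the calculation gives 11.7 kcal/mol for the 2-fluorophenyl member and 12.2 kcal/mol for the methyl member; the gap, 0.5 kcal/mol, is too close to call.

Between B3LYP/def2-SVP and B3LYP-D3(BJ)/def2-SVP the two barriers move by -10.2 kcal/mol (the 2-fluorophenyl member) and -7.9 kcal/mol (the methyl member); the gap, the methyl member's barrier less the 2-fluorophenyl member's, goes from -1.8 kcal/mol to +0.5 kcal/mol: a move of 2.3 kcal/mol.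

Taking the counted pairs of the class together, 312 pairs of 247 reactions, the same change of level moves a barrier by 7.7 kcal/mol in the median and a pair's gap by 0.3 kcal/mol, sizes without sign; eight of ten gaps move by 0.8 kcal/mol or less; of the 111 pairs whose gap is called at B3LYP/def2-SVP, the order at B3LYP-D3(BJ)/def2-SVP is the same in 79, the reverse in 5 and too close to call in 27; this pair is among those counted.

With a further pair of the class in view, what the gap is at B3LYP/def2-SVP serves as the estimate at B3LYP-D3(BJ)/def2-SVP, and eight of ten stay within 0.8 kcal/mol of that; a single barrier is another matter: its median move, 7.7 kcal/mol, is at least twice the gap's, 0.3 kcal/mol; these numbers leave aside how near either level comes to the truth.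

With 2.3 kcal/mol, the move of this pair's gap lies beyond the allowance of 0.8 kcal/mol; the order of the two is called at B3LYP/def2-SVP and too close to call at B3LYP-D3(BJ)/def2-SVP.

How often such an estimate holds was counted on some computed cases of the class; for further cases it may hold less often.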